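What happens in this step, and how high is its barrier?

Take the drawing as it stands: `F[B-:4](F)([CH2:6][CH:1]=[CH2:3])[N+:7](Cc1ccccc1Cl)=[CH2:9]>>F[B:4](F)[N:7](Cc1ccccc1Cl)[CH2:9][CH2:3][CH:1]=[CH2:6]`. Begin on the left, with the groups at the reacting atoms. B4 carries two fluorines, the allyl group and N7, and it bears the formal negative charge. N7 bears the formal positive charge; besides B4 it carries an ortho-chlorobenzyl group, and it is double-bonded to C9. The allyl group is attached to boron through its methylene carbon C6. Next along the chain comes C1, with one hydrogen, and then C3, the methylene end of the carbon-carbon double bond. C9 is a methylene end too, and neither C3 nor C9 carries a substituent beyond its two hydrogens.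

The step drawn here, read from left to right, is a transfer of the allyl group from boron to the imine carbon within the adduct of an allylborane with an imine, over a ring of six, giving an aminoborane.

Now for the bonds, one at a time. C3-C9 forms, joining the two methylene ends, and C6-B4 breaks. C3-C1 drops to a single bond, C1-C6 rises to a double bond, and N7-C9 drops to a single bond. At the saddle point the reacting atoms form a ring of six atoms, in the chair form. The product is `[CH2:6]=[CH:1][CH2:3][CH2:9][N:7](Cc1ccccc1Cl)[B:4](F)F`, and both formal charges are gone from it. B4 now bears its two fluorines and N7, C9 bears C3 as a new neighbour, and C6 is the methylene end of the new carbon-carbon double bond.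

B3LYP-D3(BJ)/def2-SVP for energies, geometries and harmonic frequencies alike, an ideal gas at 298.15 K and 1 atm; in this class one molecule passes through the saddle point, and barriers count from the reactant at its lowest located minimum. To the electronic barrier are added the changes in zero-point energy and thermal enthalpy and the entropy term, which is minus the temperature times the change in entropy. A barrier of 6.6 kcal/mol in free energy stands beside this step's electronic barrier of 5.3 kcal/mol: the correction is +1.3 kcal/mol. One molecule keeps its translation and nearly all its rotation: the entropy term alone comes to +1.7 kcal/mol. In the 192 steps counted for this class the median correction is +1.6 kcal/mol, four in five from +1.0 kcal/mol to +2.4 kcal/mol; this step's correction lies inside that range. A margin of 0.8 kcal/mol around the electronic barrier plus 1.6 kcal/mol took in at least four in five of these steps: keep it for a further step. Tried on this step: 5.3 kcal/mol and 1.6 kcal/mol add up to 6.9 kcal/mol; the calculation gives 6.6 kcal/mol: 0.3 kcal/mol off, inside the margin.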